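Look at the groups on the reacting atoms in `O=[C:9]=[C:6](C1OCCO1)/[CH:7]=[CH:5]\[CH:8]=[CH2:3]>>O=[C:9]1[CH2:3][CH:8]=[CH:5][CH:7]=[C:6]1C1OCCO1`. C6 carries the ketene carbon C9 and a dioxolane ring, joined through the ring carbon that stands between the two oxygens. C9 itself bears the ketene oxygen. At the other end of the chain sits C3, a methylene end, and the three carbons between, C7, C5 and C8, each carry one hydrogen.

The step drawn here, read from left to right, is a six-electron ring closure of a dienylketene to a cyclohexa-2,4-dienone.

Which bonds change? C9-C3 is the new bond, and it closes the six-membered ring of the product as drawn. C6-C7 rises to a double bond, and C5-C8 rises to a double bond as well. C9-C6 drops to a single bond, C7-C5 drops to a single bond, and C8-C3 drops to a single bond. The oxygen stays on C9, now as a ring ketone.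

The saddle point and the minima on both sides were optimised at B3LYP-D3(BJ)/def2-SVP, and you will meet every other level here as a single point on those structures. Here is what is open. How high is the barrier of this closure? How much energy separates the two sides? And how far does each number differ from one level to the next?

The level is B3LYP-D3(BJ)/def2-SVP in the gas phase and the energies are given in electronic energy, unless something else is named; a barrier is counted from the reactant at its lowest located minimum. So how high is it? The calculation gives the closure a barrier of 11.4 kcal/mol in electronic energy above the reactant at its lowest located minimum at B3LYP-D3(BJ)/def2-SVP in the gas phase. Between the two sides stands a reaction energy of -26.6 kcal/mol in electronic energy between the separate, relaxed molecules of the two sides at B3LYP-D3(BJ)/def2-SVP in the gas phase.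

Now change one thing at a time, and begin with the basis set. What do you get at B3LYP-D3(BJ)/def2-TZVP? The closure comes out with a barrier of 12.2 kcal/mol in electronic energy above the reactant at its lowest located minimum at B3LYP-D3(BJ)/def2-TZVP//B3LYP-D3(BJ)/def2-SVP in the gas phase. Beside it stands a reaction energy of -23.6 kcal/mol in electronic energy between the separate, relaxed molecules of the two sides at B3LYP-D3(BJ)/def2-TZVP//B3LYP-D3(BJ)/def2-SVP in the gas phase. Set against B3LYP-D3(BJ)/def2-SVP, B3LYP-D3(BJ)/def2-TZVP//B3LYP-D3(BJ)/def2-SVP moves the barrier, counted from the reactant at its lowest located minimum, by 0.8 kcal/mol, which counts as about the same, both in electronic energy in the gas phase.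

Take another basis set: what about B3LYP-D3(BJ)/6-31G(d)? Here you find a barrier of 10.8 kcal/mol in electronic energy above the reactant at its lowest located minimum at B3LYP-D3(BJ)/6-31G(d)//B3LYP-D3(BJ)/def2-SVP in the gas phase. The two sides are separated by a reaction energy of -27.4 kcal/mol in electronic energy between the separate, relaxed molecules of the two sides at B3LYP-D3(BJ)/6-31G(d)//B3LYP-D3(BJ)/def2-SVP in the gas phase. Set against B3LYP-D3(BJ)/def2-SVP, B3LYP-D3(BJ)/6-31G(d)//B3LYP-D3(BJ)/def2-SVP moves the barrier, counted from the reactant at its lowest located minimum, by 0.6 kcal/mol, which counts as about the same, both in electronic energy in the gas phase.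

Now keep that basis set and leave out the dispersion term, which brings you to B3LYP/6-31G(d). The closure then has a barrier of 12.9 kcal/mol in electronic energy above the reactant at its lowest located minimum at B3LYP/6-31G(d)//B3LYP-D3(BJ)/def2-SVP in the gas phase. Next comes a reaction energy of -26.0 kcal/mol in electronic energy between the separate, relaxed molecules of the two sides at B3LYP/6-31G(d)//B3LYP-D3(BJ)/def2-SVP in the gas phase. Set against B3LYP-D3(BJ)/def2-SVP, B3LYP/6-31G(d)//B3LYP-D3(BJ)/def2-SVP raises the barrier, counted from the reactant at its lowest located minimum, by 1.5 kcal/mol, both in electronic energy in the gas phase.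

One functional remains, on the basis set you started from. What do you get at ωB97X-D/def2-SVP? Computed for the closure is a barrier of 13.5 kcal/mol in electronic energy above the reactant at its lowest located minimum at ωB97X-D/def2-SVP//B3LYP-D3(BJ)/def2-SVP in the gas phase. The two sides stand apart by a reaction energy of -30.0 kcal/mol in electronic energy between the separate, relaxed molecules of the two sides at ωB97X-D/def2-SVP//B3LYP-D3(BJ)/def2-SVP in the gas phase. Set against B3LYP-D3(BJ)/def2-SVP, ωB97X-D/def2-SVP//B3LYP-D3(BJ)/def2-SVP raises the barrier, counted from the reactant at its lowest located minimum, by 2.1 kcal/mol, both in electronic energy in the gas phase.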